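Student: In `C[C:2](C)([CH:6]=O)[C@:4]1(C)C[C@@H:9]1C>>C[C:2](C)=[C:4](C)C[C@H:9](C)[CH:6]=O`, which bonds change, and how high is the barrier?

Tutor: Look at what sits on the reacting atoms. In the reactant `C[C:2](C)([CH:6]=O)[C@:4]1(C)C[C@@H:9]1C`, C2 bears two methyl groups, the formyl carbon C6 and the ring carbon C4. C4 belongs to a three-membered ring and carries a methyl group of its own. C9 is its neighbour in that ring and carries one methyl group and one hydrogen. C6 is the carbon of an aldehyde group. In the product `C[C:2](C)=[C:4](C)C[C@H:9](C)[CH:6]=O` the three-membered ring is gone and the formyl group stands on C9.

Set the two drawings side by side. C2-C6 breaks. C4-C9 breaks, and with it the small ring opens. C9-C6 forms. C4-C2 rises to a double bond with four carbon substituents. The reacting atoms C2, C4, C9 and C6 form a ring of four atoms at the transition state.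

What would one expect with the structures alone in hand? The forecaster reasoned that opening the small ring should give the step a drive. It thought that the growing double bond would help to pull C4 from C9. The forecaster pictured C6 and C9 as distant partners that would meet at an awkward angle, so it expected the new bond to be the longer of the two. It therefore guessed that the ring bond would be further along than the new bond. For the barrier, the forecaster argued that two single bonds would have to be given up at once in a tight four-centred arrangement, so it expected a costly step.

Now the geometry at the saddle point. The calculation gives 1.99 Å for C9-C6 and 2.06 Å for C4-C9 and 1.68 Å for C2-C6 at the transition state. For the new bond, the forecast of 2.35 Å for C9-C6 came out 0.36 Å too long. For the ring bond, the forecast of 2.25 Å for C4-C9 came out 0.19 Å too long.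

How far has each bond come? A word on terms: by bond order is meant the Wiberg bond order in the IAO basis, by charge the IAO charge, at B3LYP-D3(BJ)/def2-SVP on the data set's geometries. On the two breaking bonds, C4-C9 has made 74% of its change in bond order at the transition state, and C2-C6 has made 25% of its change in bond order. For the forming bond, C9-C6 has made 55% of its change in bond order. The calculation finds that at the transition state, C4-C9 is further along than C2-C6, and that at the transition state, C9-C6 is further along than C2-C6. On the ring bond against the new bond: the blind forecast that C4-C9 would be further along than C9-C6 at the transition state has the numbers leaning its way: the bond orders put C4-C9 ahead, though the lead is not wide enough on every measure for a firm call. As for where the transition state lies between the two sides, the saddle point is central.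

Where does the charge sit in the four-membered array? The calculation gives C9 with a charge of -0.18 e at the transition state and C6 with a charge of 0.19 e.

Only now the energies, and a convention comes with them: what follows is electronic energy at B3LYP-D3/TZVP in the gas phase wherever nothing else is named, with each barrier counted from the reactant as the data set optimised it on its own. The energies are the RGD1 data set's own, at B3LYP-D3/TZVP; the set assigned the saddle point to this reaction with a trained classifier and reports no path followed from it at a DFT level; bond orders and charges are ours, at B3LYP-D3(BJ)/def2-SVP on the data set's geometries. The calculation gives a 55.4 kcal/mol barrier in electronic energy at B3LYP-D3/TZVP in the gas phase (above the reactant as the data set optimised it on its own). On this number, the blind forecast of 42.0 kcal/mol for the barrier in electronic energy at B3LYP-D3/TZVP in the gas phase (above the reactant as the data set optimised it on its own) came out 13.4 kcal/mol too low. Comparing the two sides, the calculation gives a reaction energy of -12.7 kcal/mol in electronic energy at B3LYP-D3/TZVP in the gas phase (between the molecules of the two sides, each as the data set optimised it on its own). For the way back, the calculation gives a reverse barrier of 68.1 kcal/mol in electronic energy at B3LYP-D3/TZVP in the gas phase (above the product as the data set optimised it on its own).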